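Here is the step on the board, and you can read its groups straight from the drawing: `CC[n:3]1[n:2][c:6](-c2ccc(F)cc2)[o:5][c:9]1=O>>CC[N-:3][N+:2]#[C:6]c1ccc(F)cc1.O=[C:9]=[O:5]`. The step drawn here, read from left to right, is a loss of carbon dioxide from a 1,3,4-oxadiazol-2(3H)-one to a nitrile imine.

What sits on or next to the reacting atoms? N3 carries an ethyl group. C6 carries a phenyl ring with a fluorine atom at its para position. C9 is a carbonyl carbon, with an oxygen outside the ring drawn double to it.

What is the starting molecule as a whole? You have `CCn1nc(-c2ccc(F)cc2)oc1=O`, a single neutral molecule built on a five-membered ring of two nitrogens, two carbons and one oxygen.

Which bonds are gone on the product side? Two bonds break: C6-O5 breaks and N3-C9 breaks. Which bonds are new? Between atoms that were apart in the reactant, none forms, and you can check this by following each label across the arrow.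

What do the two cuts give you? One product is `O=[C:9]=[O:5]`, carbon dioxide, made of C9, O5 and the carbonyl oxygen. In it, C9-O5 rises to a double bond. The other product is `CC[N-:3][N+:2]#[C:6]c1ccc(F)cc1`, an open chain that bears the ethyl group at one end and the fluorinated phenyl ring at the other. In it, C6-N2 rises to a triple bond.

Where do you find formal charges? The reactant is drawn with none. In the chain, N2 bears a positive charge and N3 a negative one.

Energies, geometries and harmonic frequencies alike come from B3LYP-D3(BJ)/def2-SVP, gas phase; the two reaction energies told here are taken between the separate, relaxed molecules of the two sides, as the product side's energy less the reactant side's; in this class one molecule becomes two; free energies are for ideal gases at 298.15 K, each species at 1 atm. The correction of this step is -16.1 kcal/mol: its reaction energy is 49.9 kcal/mol in electronic energy and 33.8 kcal/mol in free energy. By itself the entropy term is -13.5 kcal/mol: each of the two products has translation and rotation of its own, where the one reactant had a single share; the remaining -2.6 kcal/mol of the correction comes from zero-point energy and thermal enthalpy. Over 8,144 computed steps of every class in which one molecule becomes two (up to 24 non-hydrogen atoms), around a median of -15.1 kcal/mol, four in five of the corrections lie from -17.1 kcal/mol to -13.3 kcal/mol; where no class is known, take 15.1 kcal/mol off the electronic reaction energy and keep a margin of 2.0 kcal/mol. That margin comes from the steps counted, most of which lose a small molecule, and does not hold for every class: many steps that split a molecule take off about 18 kcal/mol. Narrowed to this class (111 counted steps) the median correction is -16.4 kcal/mol and four in five fall between -16.9 kcal/mol and -15.7 kcal/mol; this step lies inside that range. The class's rule gives a further step's reaction energy in free energy as its electronic reaction energy less 16.4 kcal/mol, give or take 0.7 kcal/mol, as far as that range reaches from the median; it is the correction's spread that the margin measures: how accurate the reaction energy is at this level is another matter. This step by the coarser rule: 34.8 kcal/mol, against 33.8 kcal/mol from the calculation, a gap of 1.0 kcal/mol, inside that rule's margin of 2.0 kcal/mol. The class's rule yields 49.9 kcal/mol less 16.4 kcal/mol, that is 33.5 kcal/mol, and leaves 0.3 kcal/mol to the computed 33.8 kcal/mol: inside the class's margin of 0.7 kcal/mol; on this step the class's rule is the closer of the two.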